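`C/[CH:3]=[CH:1]/[CH:4]=[CH2:5].N#C/[CH:6]=[CH:8]/C#N`

Six reacting atoms make up the ring at the transition state: C3, C1, C4 and C5 from the diene `[CH2:5]=[CH:4]/[CH:1]=[CH:3]/C`, and C6 and C8 from the alkene `N#C/[CH:6]=[CH:8]/C#N`. Push the arrows round that ring and the job list is plain. Two new bonds form, C5-C6 and C3-C8. C4-C1 rises to a double bond, while C5-C4 and C1-C3 drop to single bonds, and C6-C8 drops to a single bond too. The drawn product `C[C@H:3]1[CH:1]=[CH:4][CH2:5][C@H:6](C#N)[C@H:8]1C#N` is a six-membered ring with its one ring double bond at C4-C1, and the methyl group stays on C3, next door to C8 with its cyano group.

Now swap one group. The methyl on C3 gives way to a bromine, and the diene becomes `[CH2:5]=[CH:4]/[CH:1]=[CH:3]/Br`; everything else stays put. That group sits directly on a reacting atom, one that gains a new bond, C3-C8. The other end of the diene, C5, carries hydrogens alone in both members. C6 and C8 each hold a cyano group in both members. Three questions come to mind. What does the swap do to the barrier? Does the new bond at C3 respond at the transition state, in its length or in how far it has come? And where does each member end up?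

Start with the barrier. For the energies below, the level is ωB97M-V/def2-TZVP//B3LYP-D3(BJ)/def2-SVP in the gas phase and the energies are given in electronic energy, unless something else is named; a barrier is counted from the separated molecules. In the calculation, going from the methyl member to the bromo member raises the barrier in electronic energy above the separated molecules at ωB97M-V/def2-TZVP//B3LYP-D3(BJ)/def2-SVP in the gas phase by 2.1 kcal/mol, from 14.8 kcal/mol to 16.9 kcal/mol.

Next come the transition states, one member beside the other. The bond orders are of Wiberg's kind, in the IAO basis, at B3LYP-D3(BJ)/def2-SVP. The bond to ask about now is C3-C8: it closes on the carbon carrying the changed group. Its partner C5-C6 closes at the plain methylene end. Side by side, the two members are about the same in the C5-C6 distance, the C3-C8 distance, the share of its change in bond order that C5-C6 has made and the share of its change in bond order that C3-C8 has made, all at the transition state.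

Inside one member, the two new bonds can be set against each other. In the optimised structures, C3-C8 at the transition state of the methyl member, 2.28 Å, is longer than C5-C6, 2.24 Å, and C5-C6 and C3-C8 are about equally far along at the transition state of the methyl member. Turning to the bromine on C3, C3-C8 at the transition state of the bromo member, 2.27 Å, is longer than C5-C6, 2.22 Å, and at the transition state of the bromo member, C5-C6 and C3-C8 are about equally far along.

How far along the whole step is at the top of the barrier is the next thing to ask. The transition state is early in both members.

Where does the step land? The computed step with the methyl group closes with a reaction energy of -48.3 kcal/mol in electronic energy between the separate, relaxed molecules of the two sides at ωB97M-V/def2-TZVP//B3LYP-D3(BJ)/def2-SVP in the gas phase for the methyl member. With the bromine on the ring, the figure is a reaction energy of -47.3 kcal/mol in electronic energy between the separate, relaxed molecules of the two sides at ωB97M-V/def2-TZVP//B3LYP-D3(BJ)/def2-SVP in the gas phase for the bromo member.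

Last comes the pair of barriers from the method that gave the geometries: the barrier in electronic energy above the separated molecules at B3LYP-D3(BJ)/def2-SVP in the gas phase for the bromo member, 11.4 kcal/mol, is higher than that for the methyl member, 9.5 kcal/mol.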